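Across `CCC[c:1]1[n:3][n:6][cH:7][n:10][n:9]1.[CH:5]#[CH:8]>>CCC[C@:1]12[N:3]=[N:6][C@H:7]([N:10]=[N:9]1)[CH:8]=[CH:5]2`, the bonds to be made are C1-C5 and C7-C8, and none is drawn as broken.

The step drawn here, read from left to right, is a Diels-Alder reaction of an azine with an alkyne.

What are the two molecules on the left? The azine is `CCC[c:1]1[n:3][n:6][cH:7][n:10][n:9]1`, a ring of six atoms: C1 and C7 are joined through N3 and N6 on one side and through N9 and N10 on the other, and all six ring bonds are drawn alike. C1 carries a propyl chain and C7 a hydrogen. The alkyne is `[CH:5]#[CH:8]`, acetylene, with one hydrogen on each of C5 and C8.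

What stands on the right? One molecule, `CCC[C@:1]12[CH:5]=[CH:8][C@H:7]([N:6]=[N:3]1)[N:10]=[N:9]2`, is bicyclic, and C1 and C7 are its bridgeheads. Three bridges of two atoms each run between them: N3 and N6, N9 and N10, and C5 and C8 from the alkyne. At C1 the propyl chain stands beside three ring atoms, and at C7 the hydrogen does.

What becomes of the bonds already there? C1-N3 drops to a single bond, as do C1-N9, N6-C7 and N10-C7. N3-N6 rises to a double bond, as does N9-N10. The triple bond C5-C8 drops to a double bond.

The two levels differ in how the energy is computed, not in the structures: the geometries are those of B3LYP-D3(BJ)/def2-SVP; reaction energies are differences between the separate, relaxed molecules of the two sides; all energies are electronic energies in the gas phase. At B3LYP/def2-SVP this step's reaction energy is -35.6 kcal/mol; at B3LYP-D3(BJ)/def2-SVP it is -41.7 kcal/mol: the reaction energy shifts by -6.1 kcal/mol. Within the class, over 182 counted steps, the shift has a median of -8.8 kcal/mol, eight of ten from -11.0 kcal/mol to -6.9 kcal/mol; this step, one of those counted, lies over that span. On a further step of the class, take 8.8 kcal/mol off its reaction energy at B3LYP/def2-SVP to estimate the one at B3LYP-D3(BJ)/def2-SVP, usually to within 2.2 kcal/mol, that span's farthest reach from its median; the margin is on the shift between the two levels alone, not on how accurate either level is. For this step the rule yields -35.6 kcal/mol less 8.8 kcal/mol, that is -44.4 kcal/mol, against -41.7 kcal/mol at B3LYP-D3(BJ)/def2-SVP; the difference, 2.7 kcal/mol, is outside the margin; without the median shift the two values lie 6.1 kcal/mol apart.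

How often such an estimate holds was counted on some computed cases of the class; for further cases it may hold less often.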